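`COC[C:3](=[O:7])[CH:9]=[C:6]=[O:4].C1C[C:8](=[O:10])C1`

What happens to this ketene and this cyclobutanone when they combine, bond by bond?

Begin with the groups at the reacting atoms. On one molecule a methoxymethyl group sits on the carbonyl carbon C3, whose oxygen O7 is one reacting atom, and C9, which carries a single hydrogen, links C3 to the ketene carbon C6, the other reacting atom of that molecule. On the second molecule the reacting atoms are the carbonyl pair C8 and O10, with C8 a member of a four-membered ring. As drawn, the step reads `COC[C:3](=[O:7])[CH:9]=[C:6]=[O:4].C1C[C:8](=[O:10])C1>>COC[C:3]1=[CH:9][C:6](=[O:4])[O:10][C:8]2(CCC2)[O:7]1`. The step drawn here, read from left to right, is a [4+2] cycloaddition of an alpha-oxoketene with a carbonyl compound to a 1,3-dioxin-4-one.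

The left side holds two separate molecules, the open-chain `COC[C:3](=[O:7])[CH:9]=[C:6]=[O:4]` and the cyclic ketone `[O:10]=[C:8]1CCC1`; the right side holds one, `COC[C:3]1=[CH:9][C:6](=[O:4])[O:10][C:8]2(CCC2)[O:7]1`. Two bonds are new: O7-C8 forms between the ketone oxygen of the chain and the carbon of the ring ketone, and C6-O10 forms between the ketene carbon and the oxygen of the ring ketone. None breaks. O7-C3 drops to a single bond, C9-C6 drops to a single bond, and C8-O10 drops to a single bond, while C3-C9 rises to a double bond. The product is a spiro compound, in which a six-membered ring shares one carbon with the four-membered ring. That shared atom, C8, now carries O7 and O10. C6 carries O10 beside its carbonyl oxygen O4.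

Everything here is at B3LYP-D3(BJ)/def2-SVP in the gas phase, the geometries and harmonic frequencies too; each reaction energy is the difference between the separate, relaxed molecules of the two sides: what the product side has, less what the reactant side has; throughout this class two molecules become one; free energies are for ideal gases at 298.15 K, each species at 1 atm. This step has an electronic reaction energy of -26.6 kcal/mol; in free energy it stands at -6.7 kcal/mol: a correction of +19.9 kcal/mol. +16.1 kcal/mol is the entropy term by itself: two freely moving molecules have become one, which trades translation and rotation for vibration; beside the entropy term stands +3.8 kcal/mol of zero-point energy and thermal enthalpy. Over 22,021 computed steps of every class in which two molecules become one (up to 28 non-hydrogen atoms), +18.1 kcal/mol is the median correction, and from +16.1 kcal/mol to +19.7 kcal/mol lie four in five; without a class to go by, the estimate is the electronic reaction energy plus 18.1 kcal/mol, give or take 2.0 kcal/mol. The margin is too narrow for some kinds of joining, though, whose correction is only about 15 kcal/mol. Narrowed to this class (473 counted steps) the median correction is +19.7 kcal/mol and four in five fall between +18.8 kcal/mol and +20.5 kcal/mol; this step's own correction lies inside that range. With the class known, add 19.7 kcal/mol to a further step's electronic reaction energy to get the one in free energy, with a margin of 0.9 kcal/mol, as far as that range reaches from the median; the margins told here describe the correction's spread, not the reaction energy's accuracy. This step by the coarser rule: -8.5 kcal/mol, against -6.7 kcal/mol from the calculation, a gap of 1.8 kcal/mol, inside that rule's margin of 2.0 kcal/mol. With the class known, -26.6 kcal/mol plus 19.7 kcal/mol comes to -6.9 kcal/mol, which leaves 0.2 kcal/mol to the computed -6.7 kcal/mol, inside the class's margin of 0.9 kcal/mol; on this step the class's rule is the closer of the two.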